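`COc1ccc([C:4]2=[CH:7][C:6](=O)[C@@H:2]2OC)cc1`

Look first at what sits around the ring of the reactant. C2 carries a methoxy group and one hydrogen, and it stands next to the carbonyl carbon C6. C4 carries an aryl ring with a methoxy group of its own in the para position, and a double bond joins it to C7, which carries one hydrogen. Count the ring and you get four carbons. Here is the whole change, left to right: `COc1ccc([C:4]2=[CH:7][C:6](=O)[C@@H:2]2OC)cc1>>COc1ccc(/[C:4]([CH:7]=[C:6]=O)=[CH:2]/OC)cc1`.

The step drawn here, read from left to right, is an electrocyclic ring opening of a cyclobutenone to a vinylketene.

What do you read off the two sides? C6-C2 breaks. C4-C2 rises to a double bond, C7-C4 drops to a single bond, and C6-C7 rises to a double bond. The methoxy group now sits on an open chain, and the oxygen of C6 ends up in a ketene.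

So what would you expect before seeing any number? The forecaster mistakenly reasoned that the methoxy group on C2 would rotate outward during the opening, though the drawn product has that group cis to C7, which means inward rotation. Having assumed outward rotation, it thought the lone pair of that oxygen would then help the transition state. It also expected the opening of the small ring to pay back some energy at the saddle point. A barrier lower than that of a cyclobutenone without these groups was therefore expected. For the end of the step, the forecaster judged a ketene to be a less stable carbonyl arrangement than a conjugated enone. It expected the open ketene to lie above the closed ring.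

How high is the climb, then? The level is ωB97M-V/def2-TZVP//B3LYP-D3(BJ)/def2-SVP in the gas phase and the energies are given in electronic energy, unless something else is named; a barrier is counted from the reactant at its lowest located minimum. The calculation gives a barrier in electronic energy above the reactant at its lowest located minimum at ωB97M-V/def2-TZVP//B3LYP-D3(BJ)/def2-SVP in the gas phase that comes to 37.6 kcal/mol. The blind forecast of 27.0 kcal/mol for the barrier in electronic energy above the reactant at its lowest located minimum at ωB97M-V/def2-TZVP//B3LYP-D3(BJ)/def2-SVP in the gas phase lies 10.6 kcal/mol under the calculated value.

Where do you start counting? The path has a starting point of its own, and from it you get a barrier in electronic energy above the minimum at the reactant end of the path at ωB97M-V/def2-TZVP//B3LYP-D3(BJ)/def2-SVP in the gas phase that comes to 37.6 kcal/mol.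

Now hold the structures still and change the method. Keeping the structures of the saddle point and of the minima on both sides as B3LYP-D3(BJ)/def2-SVP gave them, the barrier in electronic energy above the reactant at its lowest located minimum in the gas phase is 33.5 kcal/mol at B3LYP-D3(BJ)/def2-SVP, 37.8 kcal/mol at M06-2X/6-31G(d), 36.3 kcal/mol at PBE0-D3(BJ)/def2-SVP and 37.6 kcal/mol at ωB97M-V/def2-TZVP. Take the methods one at a time. Going from B3LYP-D3(BJ)/def2-SVP to M06-2X/6-31G(d)//B3LYP-D3(BJ)/def2-SVP, in electronic energy in the gas phase, raises the barrier, counted from the reactant at its lowest located minimum, by 4.3 kcal/mol. Going from B3LYP-D3(BJ)/def2-SVP to PBE0-D3(BJ)/def2-SVP//B3LYP-D3(BJ)/def2-SVP, in electronic energy in the gas phase, raises the barrier, counted from the reactant at its lowest located minimum, by 2.8 kcal/mol.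

And where does the step lead? The path closes with a reaction energy of 5.5 kcal/mol in electronic energy between the minima at the two ends of the path at ωB97M-V/def2-TZVP//B3LYP-D3(BJ)/def2-SVP in the gas phase. The geometry's own method has a reaction energy of 4.0 kcal/mol in electronic energy between the minima at the two ends of the path at B3LYP-D3(BJ)/def2-SVP in the gas phase. You also meet a reaction energy of 0.6 kcal/mol in electronic energy between the separate, relaxed molecules of the two sides at ωB97M-V/def2-TZVP//B3LYP-D3(BJ)/def2-SVP in the gas phase. The blind forecast of 3.0 kcal/mol for the reaction energy in electronic energy between the separate, relaxed molecules of the two sides at ωB97M-V/def2-TZVP//B3LYP-D3(BJ)/def2-SVP in the gas phase lies 2.4 kcal/mol over the calculated value.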